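In `C[Si](C)(C)C[C@H:3]1[C:4](C)=[CH:9][S:1]1>>C[Si](C)(C)C/[CH:3]=[C:4](\C)[CH:9]=[S:1]`, a trimethylsilylmethyl group sits on C3, a methyl group sits on C4, and C9 carries a single hydrogen. The step drawn here, read from left to right, is a four-electron ring opening of a 2H-thiete. The reactant, `C[C:4]1=[CH:9][S:1][C@H:3]1C[Si](C)(C)C`, is a four-membered ring made of S1, C3, C4 and C9, in which C9 and C4 share a double bond and S1 is singly bonded to both C3 and C9. C3 is the one saturated carbon of the ring and, as drawn, a stereocentre. The product, `C/[C:4]([CH:9]=[S:1])=[CH:3]\C[Si](C)(C)C`, is an isomer of the reactant: an open chain, a conjugated thioaldehyde with S1 as its terminal atom. S1-C3 breaks, which opens the ring at the edge between the sulfur atom and the saturated carbon. Every pair of atoms bonded in the product is already bonded in the reactant, so no bond between new partners appears. S1-C9 rises to a double bond, C4-C3 rises to a double bond, and C9-C4 drops to a single bond. The sulfur atom has two bonded neighbours in the ring and one in the open chain. On the product side C3 is an alkene carbon and no stereocentre remains there. Across C4-C3, the product is drawn with the methylene carbon of the side chain and the methyl group on the same side, and with C9 opposite them. Geometries, harmonic frequencies and energies are all computed at B3LYP-D3(BJ)/def2-SVP in the gas phase; each reaction energy is the difference between the reactant and the product, each at its lowest located minimum: what the product side has, less what the reactant side has; throughout this class one molecule becomes another; free energies are for ideal gases at 298.15 K, each species at 1 atm; the entropy term of a correction is minus that temperature times the change of entropy, so a loss of entropy gives it a plus sign. For this step the calculation gives a reaction energy of -11.7 kcal/mol in electronic energy and of -12.5 kcal/mol in free energy: its correction is -0.8 kcal/mol. By itself the entropy term is -1.2 kcal/mol: no molecule is gained or lost, so almost none of the free motion becomes vibration, or vibration free motion; beside the entropy term stands +0.4 kcal/mol of zero-point energy and thermal enthalpy. Taking every class together, over 17,607 computed steps in which one molecule becomes another, none larger than 26 non-hydrogen atoms, the correction has a median of +0.1 kcal/mol, and four in five lie between -1.6 kcal/mol and +3.1 kcal/mol; so the rule by the count of molecules reads, for a step of no known class: its electronic reaction energy unchanged, with 3.0 kcal/mol as the margin. In this one class 106 steps are counted: median correction -1.0 kcal/mol, four fifths of them between -1.6 kcal/mol and -0.2 kcal/mol; this step's own correction lies inside that range. The class's rule gives a further step's reaction energy in free energy as its electronic reaction energy less 1.0 kcal/mol, and its margin is 0.8 kcal/mol, and at least four in five of the counted corrections lie that near the median; the two margins come from how far the corrections scatter; the error of the level itself is in neither; this class's margin exceeds half of its median correction (0.8 kcal/mol against 1.0 kcal/mol): four in five counted steps are corrected the same way, by anything from -1.6 kcal/mol to -0.2 kcal/mol, so the class's rule gives the sign rather than the amount. This step by the count of molecules: -11.7 kcal/mol unchanged, against -12.5 kcal/mol from the calculation, a gap of 0.8 kcal/mol, inside the count's margin of 3.0 kcal/mol. With the class's median instead, -11.7 kcal/mol less 1.0 kcal/mol makes -12.7 kcal/mol, 0.2 kcal/mol away from the computed -12.5 kcal/mol, inside the class's margin of 0.8 kcal/mol; here the class's rule comes nearer.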